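Question: for the loss of dinitrogen from `[H]/N=C/N=N\C=O`, how high is the barrier, how long are the two breaking bonds at the saddle point, and where along the path does the saddle point lie?

The forecaster could see the drawn structures, the list of bonds that change, the level and the medium. It could not see any energy, length or bond order from the calculation. The labelled reaction is `[H]/N=[CH:5]/[N:3]=[N:2]\[CH:6]=O>>[H]/N=[CH:5]/[CH:6]=O.[N:2]#[N:3]`. In the reactant `[H]/N=[CH:5]/[N:3]=[N:2]\[CH:6]=O`, C5 is bonded to N3 and carries the imine nitrogen, while C6 is bonded to N2 and carries the formyl oxygen. C5 and C6 stand on the same side of the double bond between N2 and N3. On the way to `[H]/N=[CH:5]/[CH:6]=O` and `[N:2]#[N:3]`, C6-N2 breaks, C5-N3 breaks, and C6-C5 forms. The reacting atoms C5, N3, N2 and C6 make up a ring of four atoms at the transition state.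

The forecaster reasoned that both carbon ends conjugate with the azo unit, and that giving up this conjugation would add to the cost of breaking the two bonds to nitrogen. It reasoned that the new conjugation between imine and carbonyl in the product would pay back part of that cost. The forecaster argued that the great stability of the departing dinitrogen should push the step forward, yet it thought a four-centre rearrangement would still be costly, since the new carbon-carbon bond would have to close over an awkward distance while two single bonds break. From this balance it guessed its barrier. For the geometry, the forecaster expected both bonds to nitrogen to be stretched beyond their starting lengths without being cleaved. It expected C5-N3 to be the longer of the two, since the formyl carbon was thought to grip its nitrogen more tightly. The forecaster judged that a strong driving force combined with such a barrier should place the saddle point midway along the path.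

Now the geometry from the optimised structures. The formyl side starts with C6-N2 at 1.44 Å at the reactant end of the path and reaches C6-N2 at 1.72 Å at the transition state. On this distance, the forecast of 1.85 Å for C6-N2 was 0.13 Å too long, which counts as a hit. The imine side starts with C5-N3 at 1.44 Å at the reactant end of the path, and the saddle point has C5-N3 at 2.05 Å at the transition state. The forecast of 1.95 Å for C5-N3 was 0.10 Å too short, which counts as a hit. The closing contact appears as C6-C5 at 2.15 Å, on its way to C6-C5 at 1.50 Å at the product end of the path. The saddle point carries a single imaginary frequency of 914i cm-1.

The energy comes next, and a convention is needed for it: energies are given in electronic energy at ωB97M-V/def2-TZVP//B3LYP-D3(BJ)/def2-SVP in the gas phase, unless something else is named, and a barrier is counted from the minimum at the reactant end of the path. The climb from the reactant comes out as a barrier of 52.6 kcal/mol in electronic energy above the minimum at the reactant end of the path at ωB97M-V/def2-TZVP//B3LYP-D3(BJ)/def2-SVP in the gas phase. Against that number, the blind forecast of 35.0 kcal/mol for the barrier in electronic energy above the minimum at the reactant end of the path at ωB97M-V/def2-TZVP//B3LYP-D3(BJ)/def2-SVP in the gas phase was 17.6 kcal/mol too low. Across the whole step the calculation finds a reaction energy of -56.3 kcal/mol in electronic energy between the minima at the two ends of the path at ωB97M-V/def2-TZVP//B3LYP-D3(BJ)/def2-SVP in the gas phase.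

What remains is the place of the saddle point on the path, which is read from bond orders; charges are IAO charges and bond orders are Wiberg bond orders in the IAO basis, at B3LYP-D3(BJ)/def2-SVP. C5-N3 stands at 63% of its change in bond order at the transition state, and C6-N2 stands at 46% of its change in bond order. C6-C5 stands at 32% of its change in bond order. On average the three forming and breaking bonds stand at 47% of their change in bond order. As to the position, the blind forecast that the transition state would be central holds: the transition state is central.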